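On the board we have `C[C:1](=[CH2:3])[C:5](F)=[CH2:9].Clc1ccc(C[CH:4]=[O:2])cc1>>C[C:1]1=[C:5](F)[CH2:9][C@@H:4](Cc2ccc(Cl)cc2)[O:2][CH2:3]1`. The methyl group sits on C1 and the fluorine on C5, and these two carbons are the inner carbons of the diene. The ends of that diene are the methylene carbons C3 and C9. Across from them stands the aldehyde, whose carbon C4 carries a hydrogen and a benzyl group with chlorine on its ring. C9-C4 forms and C3-O2 forms. C5-C1 rises to a double bond, while C4-O2, C1-C3 and C9-C5 each drop to a single bond. The product is a six-membered ring with one oxygen in it.

The step drawn here, read from left to right, is a hetero-Diels-Alder reaction of a diene with a heterodienophile.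

The forecaster reasoned that an aldehyde with no strongly withdrawing group on its carbonyl carbon would be a sluggish partner. It thought the methyl group and the fluorine would roughly offset each other in the diene. It expected the barrier to lie above that of an all-carbon cycloaddition with an activated alkene. The forecaster reasoned that two pi bonds would give way to two new sigma bonds. It expected the strong carbon-oxygen pi bond to hold the energy released below that of an all-carbon case, and it still expected the product to be favoured.

Now for the height of the climb. The transition state has a ring of six reacting atoms, in the endo arrangement. Unless something else is named, an energy here is an electronic energy at ωB97M-V/def2-TZVP on geometries from B3LYP-D3(BJ)/def2-SVP in the gas phase and a barrier is counted from the separated molecules. The calculation arrives at a barrier that comes to 22.1 kcal/mol above the separated molecules, in electronic energy at ωB97M-V/def2-TZVP//B3LYP-D3(BJ)/def2-SVP in the gas phase. The blind forecast of 27.5 kcal/mol for the barrier in electronic energy above the separated molecules at ωB97M-V/def2-TZVP//B3LYP-D3(BJ)/def2-SVP in the gas phase turned out 5.4 kcal/mol too high.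

We walk along the kinds of energy. The next one brings a barrier that comes to 24.2 kcal/mol above the separated molecules, in electronic energy with zero-point energy at ωB97M-V/def2-TZVP//B3LYP-D3(BJ)/def2-SVP in the gas phase. Then comes a barrier that comes to 23.4 kcal/mol above the separated molecules, in enthalpy at ωB97M-V/def2-TZVP//B3LYP-D3(BJ)/def2-SVP in the gas phase. Next on the board we write a barrier that comes to 38.4 kcal/mol above the separated molecules, in free energy (harmonic, 1 atm) at ωB97M-V/def2-TZVP//B3LYP-D3(BJ)/def2-SVP in the gas phase.

The treatment of low modes after Grimme gives each vibration an entropy between that of a harmonic oscillator and that of a free rotor, the softer the vibration the closer to the rotor, while zero-point energy and enthalpy stay harmonic. That treatment leaves us with a barrier that comes to 38.9 kcal/mol above the separated molecules, in free energy (low modes after Grimme, 1 atm) at ωB97M-V/def2-TZVP//B3LYP-D3(BJ)/def2-SVP in the gas phase. For the other standard state we write a barrier that comes to 36.5 kcal/mol above the separated molecules, in free energy (harmonic, 1 M) at ωB97M-V/def2-TZVP//B3LYP-D3(BJ)/def2-SVP in the gas phase, and beside it a barrier that comes to 37.0 kcal/mol above the separated molecules, in free energy (low modes after Grimme, 1 M) at ωB97M-V/def2-TZVP//B3LYP-D3(BJ)/def2-SVP in the gas phase.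

From where do we count? Counted from the complex of the two partners the barrier in electronic energy at B3LYP-D3(BJ)/def2-SVP in the gas phase is 7.9 kcal/mol higher than counted from the separated molecules. The depth of the complex is no sharp number here: in a double-zeta basis close partners borrow each other's basis functions, and that lowers both the complex and the transition state by a few kcal/mol against the separated molecules. Now we take the complex as our zero, the minimum at the reactant end of the path. Our saddle point then sits at a barrier that comes to 27.5 kcal/mol above the complex of the two partners, in electronic energy at ωB97M-V/def2-TZVP//B3LYP-D3(BJ)/def2-SVP in the gas phase. The free-energy count from there is a barrier that comes to 31.8 kcal/mol above the complex of the two partners, in free energy (harmonic, 1 atm) at ωB97M-V/def2-TZVP//B3LYP-D3(BJ)/def2-SVP in the gas phase.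

Where does the step lead? We find a -19.0 kcal/mol reaction energy between the minima at the two ends of the path, in electronic energy at ωB97M-V/def2-TZVP//B3LYP-D3(BJ)/def2-SVP in the gas phase. We get a -18.2 kcal/mol reaction energy between the minima at the two ends of the path, in electronic energy at B3LYP-D3(BJ)/def2-SVP in the gas phase. The calculation has a -29.6 kcal/mol reaction energy between the separate, relaxed molecules of the two sides, in electronic energy at ωB97M-V/def2-TZVP//B3LYP-D3(BJ)/def2-SVP in the gas phase. The blind forecast of -20.0 kcal/mol for the reaction energy in electronic energy between the separate, relaxed molecules of the two sides at ωB97M-V/def2-TZVP//B3LYP-D3(BJ)/def2-SVP in the gas phase turned out 9.6 kcal/mol too high.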